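`O=[C:7]1[C:5](=O)C[C:8]1=[CH2:2]>>O=[C:7]1[CH2:2][C:8]12C[C:5]2=O`

Drawn on the left is a four-membered ring with two neighbouring ketone groups, one ring methylene and a methylene group outside the ring on a double bond. Is the carbon of that outside methylene group most negative at the transition state of the three places on the path?

The product as drawn is two three-membered rings that share one carbon, each ring holding one ketone group. C7-C2 forms, C5-C8 forms and C7-C5 breaks.

The IAO charges on the labelled atoms, at B3LYP-D3(BJ)/def2-SVP, in e, each at the reactant end of the path, at the transition state and at the product end: C7 0.30, 0.37, 0.41; C5 0.33, 0.38, 0.41; C8 -0.05, -0.07, -0.16; C2 -0.23, -0.43, -0.31.

C2 is the carbon of the methylene group outside the ring, tied by the double bond to the ring carbon C8. By the calculation, C2 is more negative at the transition state than at either end of the path: by 0.20 e than at the reactant end, by 0.12 e than at the product end.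

Bond by bond, the Wiberg order (IAO basis, at B3LYP-D3(BJ)/def2-SVP) at the reactant end of the path, the transition state, the product end: C7-C2 0.03, 0.35, 0.96; C5-C8 0.03, 0.62, 0.95; C7-C5 0.86, 0.14, 0.01; C8-C2 1.87, 1.15, 0.90.

C7-C5 is the bond between the two ketone carbons of the four-membered ring, and C7-C2 runs from one of these ketone carbons to the outside methylene carbon. In the computed path, among the bonds that form or break the one furthest along at the transition state is C7-C5, which breaks, at 85% of its change in bond order; the one least far along is C7-C2, which forms, at 35%.

Over the bonds that form or break (C7-C2, C5-C8 and C7-C5), and not over those that only change their order, the synchronicity at the transition state comes to 0.78; at 1 all of them would have gone through the same share of their change in bond order.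

C5-C8 joins the other ketone carbon to the ring carbon that bears the double bond. In the mode that belongs to the single imaginary frequency of 385i cm-1 at the transition state, C5-C8 has the largest share of the stretching of the three forming and breaking bonds: 53%.

The Wiberg orders of an atom's own changing bonds, summed at the reactant end of the path, then at the transition state, then at the product end: C2 (C7-C2 and C8-C2): 1.90, 1.50, 1.86, with its lowest value at the transition state.

Where a labelled atom with two or more changing bonds is more negative at the transition state than at either end of the path, the sum of these bonds' orders is lowest at the transition state, by 0.10 or more against both ends, in 95 of every 100 such atoms in the steps computed for this set as this one was, neither lowest nor highest by that much in 5, and highest in 0; C2 belongs to the 95 with the lowest sum at the transition state.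

For the passage of the four reacting atoms C7, C5, C8 and C2 through the transition state the calculation gives a barrier of 78.9 kcal/mol in electronic energy above the minimum at the reactant end of the path at ωB97M-V/def2-TZVP//B3LYP-D3(BJ)/def2-SVP in the gas phase.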